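`N#CC[S@:9]([S:7][CH3:3])=[O:1]>>[CH2:3]=[S:7].N#CC[S:9][OH:1]`

`CC[S@@:9](=[O:1])[S:7][CH3:3]>>CC[S:9][OH:1].[S:7]=[CH2:3]`

Each of the two reactions drawn here, read from left to right, is a syn elimination of a thiosulfinate over five centres, giving a thiocarbonyl compound and a sulfenic acid.

In the cyanomethyl member and the ethyl member alike, the reacting core is the same. In each reactant, a thiosulfinate, S9 carries the doubly bonded oxygen O1 and is joined by a single bond to S7, and S7 carries the methyl carbon C3, which holds the hydrogen H3. In both reactions the H3-O1 bond forms, while the H3-C3 and S7-S9 bonds break; C3-S7 rises to a double bond and S9-O1 drops to a single bond. At the transition state the reacting atoms form a ring of five atoms. The one group that is changed sits directly on S9, an atom that loses a bond: the cyanomethyl member bears a cyanomethyl group there, the ethyl member an ethyl group. Each member gives the same thiocarbonyl compound, with C3 doubly bonded to S7, and a sulfenic acid in which S9 keeps its group and is joined to O1, now carrying the former H3.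

Which barrier is the lower is said only for gaps over 1.0 kcal/mol; the energies at both levels rest on the geometries optimised at B3LYP-D3(BJ)/def2-SVP; the two barriers have one kind of zero: the reactant at its lowest located minimum; the kind of energy and the medium stay the same throughout: electronic energy, in the gas phase. At B3LYP/def2-SVP one finds a barrier of 17.6 kcal/mol for the cyanomethyl member and of 17.5 kcal/mol for the ethyl member, a gap of 0.1 kcal/mol: too close to call. At B3LYP-D3(BJ)/def2-SVP the calculation gives 18.9 kcal/mol for the cyanomethyl member and 17.5 kcal/mol for the ethyl member, a gap of 1.4 kcal/mol with the ethyl member as the lower. The cyanomethyl member's barrier moves by +1.3 kcal/mol from B3LYP/def2-SVP to B3LYP-D3(BJ)/def2-SVP, the ethyl member's by 0.0 kcal/mol: the gap (the ethyl member's barrier less the cyanomethyl member's) goes from -0.1 kcal/mol to -1.4 kcal/mol and so moves by 1.3 kcal/mol. For the 64 pairs counted in this class, which 51 reactions make up, by size, the median move is 0.9 kcal/mol for a barrier and 0.6 kcal/mol for a gap, and eight gaps of ten move by 1.0 kcal/mol or less; 27 of the pairs have a gap that is called at B3LYP/def2-SVP: at B3LYP-D3(BJ)/def2-SVP the order is kept in 23 of these, turned round in none and too close to call in 4; this pair is among those counted. If a further pair of this class is in question, take the gap at B3LYP/def2-SVP as the estimate of the gap at B3LYP-D3(BJ)/def2-SVP, usually to within 1.0 kcal/mol; a single barrier moves further, though by less than twice as much: 0.9 kcal/mol in the median against 0.6 kcal/mol; how true either level is lies outside these numbers. With 1.3 kcal/mol, the move of this pair's gap lies beyond the 1.0 kcal/mol that eight of ten keep; and an order that cannot be called at B3LYP/def2-SVP is called at B3LYP-D3(BJ)/def2-SVP: the lower barrier is the ethyl member's.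

How often such an estimate holds was counted on some computed cases of the class; for further cases it may hold less often.

Oxidised sulfur needs a larger basis than def2-SVP. With the geometries unchanged, a better level, ωB97M-V/def2-TZVP, gives barriers of 28.1 kcal/mol for the ethyl member and 29.5 kcal/mol for the cyanomethyl member.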